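`C[C:3]1=[N:6][CH:7]([OH:9])ON1`

Two bonds to keep straight from the start: C3-O9 has to be made and C7-O9 has to be broken, in `C[C:3]1=[N:6][CH:7]([OH:9])ON1>>C[C:3]1([OH:9])NO[CH:7]=[N:6]1`. A class means here the same pattern of bonds that form, break or change their order, between the same elements; its members are steps of two public data sets, computed anew.

Reactant first, `C[C:3]1=[N:6][CH:7]([OH:9])ON1`. It is a five-membered ring built from C3, N6, C7, a ring oxygen and a ring nitrogen. Going round: C3 is double-bonded to N6, N6 is singly bonded to C7, C7 is bonded to the ring oxygen, that oxygen is bonded to the ring nitrogen, and the ring nitrogen closes back onto C3. The ring nitrogen carries one hydrogen. C3 carries a methyl group outside the ring. C7 is a saturated carbon with four neighbours: N6, the ring oxygen, one hydrogen and the hydroxyl oxygen O9. O9 keeps its own hydrogen on both sides of the arrow.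

Now the changes. O9 swaps one carbon for the other: C7-O9 breaks and C3-O9 forms. N6 stands between those two carbons, and its bonds change too: C3-N6 drops to a single bond, and C7-N6 rises to a double bond. The methyl group, the ring oxygen, the ring nitrogen and the hydrogen on C7 stay where they are, with their bonds off the list of changes. At the saddle point C3, N6, C7 and O9 form a ring of four atoms.

New in the product, `C[C:3]1([OH:9])[N:6]=[CH:7]ON1`, are the hydroxyl group on C3, which now also bears the methyl group, and the double bond from N6 to C7.

Gas phase, electronic energies, barriers from the minimum at the reactant end of the path; the geometries come from B3LYP-D3(BJ)/def2-SVP. This step's barrier reads 64.2 kcal/mol at M06-2X/def2-TZVP and 60.2 kcal/mol at ωB97M-V/def2-TZVP, a move by -4.0 kcal/mol. In its class, 72 steps computed alike, the same change comes to -3.7 kcal/mol in the median and to between -4.5 kcal/mol and -2.5 kcal/mol in eight of ten: this step lies inside that span. The barrier at M06-2X/def2-TZVP with the class's median added came within 1.2 kcal/mol of the barrier at ωB97M-V/def2-TZVP in eight of ten or more of these steps: allow for as much on a next step of the class. For this step the sum is 60.5 kcal/mol and the barrier at ωB97M-V/def2-TZVP 60.2 kcal/mol: 0.3 kcal/mol apart, within the allowance; taken as it is, the barrier at M06-2X/def2-TZVP misses that at ωB97M-V/def2-TZVP by 4.0 kcal/mol; this step is itself among the 72 steps counted.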